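All that the forecaster had was the drawn reaction, the bonds that change, the level, the medium and the question asked; it had no number from the calculation. The reaction as drawn is `[CH2:7]=[NH+:9][CH2-:6].CCO[CH:4]=[C:1](C)C>>CCO[C@@H:4]1[CH2:7][NH:9][CH2:6][C:1]1(C)C`. As drawn, from left to right, this step is a 1,3-dipolar cycloaddition of an azomethine ylide to an alkene. In the notation of this case, partner A is `[CH2:7]=[NH+:9][CH2-:6]`, which bears C6, C7 and N9, and partner B is `CCO[CH:4]=[C:1](C)C`, which bears C1 and C4.

Read from the drawing alone, C7 and C6 are the carbon ends of a three-atom unit with N9 at its centre, C4 bears the ethoxy group, and C1 bears two methyl groups. C7-C4 forms and C6-C1 forms, which closes a five-membered ring of C4, C7, N9, C6 and C1. C4-C1 drops to a single bond, and C7-N9 drops to a single bond.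

The forecaster reasoned that an unsubstituted partner A would be electron-rich, with a high-lying occupied orbital. It thought that the ethoxy group would raise the occupied orbital of partner B as well. Two such electron-rich partners were expected to be mismatched, and that mismatch should weaken the stabilising orbital interaction at the transition state. The barrier was expected to rise on that account. The forecaster argued that forming a bond at C1 would be costly with two methyl groups on that carbon. It also thought that the ethoxy group would polarise the alkene and make C4 the end readier to accept electron density from the ylide terminus. From these two arguments it concluded that C7-C4 would be the shorter forming bond at the transition state and C6-C1 the longer. The forecaster expected an early transition state from the strongly exothermic ring formation.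

Energy is the place to begin. What follows is electronic energy at ωB97M-V/def2-TZVP on geometries from B3LYP-D3(BJ)/def2-SVP in the gas phase, with each barrier counted from the separated molecules, wherever nothing else is named. Reaching the saddle point means deforming both molecules, and the electronic distortion energy of partner A at B3LYP-D3(BJ)/def2-SVP in the gas phase, 8.1 kcal/mol, and that of partner B, 8.3 kcal/mol, are about the same. Against that cost stands an electronic interaction energy of -13.9 kcal/mol between the two distorted partners at the transition state at B3LYP-D3(BJ)/def2-SVP in the gas phase. The 8.1 kcal/mol of electronic energy to distort partner A, the 8.3 kcal/mol of electronic energy to distort partner B and the electronic interaction energy of -13.9 kcal/mol between them add up to the barrier of 2.5 kcal/mol in electronic energy above the separated molecules at B3LYP-D3(BJ)/def2-SVP in the gas phase. For the step as a whole, the calculation arrives at a 4.8 kcal/mol barrier at ωB97M-V/def2-TZVP//B3LYP-D3(BJ)/def2-SVP in the gas phase, in electronic energy, above the separated molecules. The blind forecast of 15.0 kcal/mol for the barrier in electronic energy above the separated molecules at ωB97M-V/def2-TZVP//B3LYP-D3(BJ)/def2-SVP in the gas phase was 10.2 kcal/mol too high. From one end of the step to the other, the computed energy change is a -70.5 kcal/mol reaction energy at ωB97M-V/def2-TZVP//B3LYP-D3(BJ)/def2-SVP in the gas phase, in electronic energy, between the separate, relaxed molecules of the two sides.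

Geometry comes next. The saddle point in this case is the endo one, with the reacting atoms in a ring of five atoms. The optimised structure has a C7-C4 distance of 2.47 Å at the transition state. The forecast of 2.22 Å for C7-C4 was 0.25 Å too short. At the other end of the ring, the same structure has a C6-C1 distance of 2.41 Å. The forecast of 2.48 Å for C6-C1 was 0.07 Å too long, which counts as a hit. The guess that C7-C4 would be the shorter forming bond at the transition state did not hold: it is slightly longer than C6-C1. The closed ring has a C7-C4 distance of 1.54 Å at the product end of the path and a C6-C1 distance of 1.57 Å.

Distances leave the electronic side of the bonds open. By bond order is meant the Wiberg bond order in the IAO basis, by charge the IAO charge, at B3LYP-D3(BJ)/def2-SVP. For the two forming bonds, the bond order of C7-C4 at the transition state, 0.27, and that of C6-C1, 0.26, are about the same. Among the bonds of the two reactants, the calculation has a bond order of 1.30 for C7-N9 at the transition state, a bond order of 1.54 for C4-C1 and a bond order of 1.35 for N9-C6. Between the partners, partner A has given up 0.07 e of charge at the transition state, and partner B has taken up 0.07 e of charge at the transition state. As for the course of the reaction, the path has a single stage.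

The remaining question is how far along that path the saddle point stands. C7-C4 stands at 27% of its change in bond order at the transition state, and C6-C1 stands at 28% of its change in bond order. C6-C1 and C7-C4 are about equally far along at the transition state. The two forming bonds have made 27% of their change in bond order on average at the transition state. The blind forecast that the transition state would be early holds: the saddle point is early.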